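I start from the drawing: `Fc1c(F)c(F)c([N:4]=[N+:2]=[N-:7])c(F)c1F.FC(F)(F)OC[C:1]#[CH:5]>>Fc1c(F)c(F)c(-[n:4]2[n:2][n:7][cH:5][c:1]2COC(F)(F)F)c(F)c1F`. The forecaster reasoned that the pentafluorophenyl ring would pull electron density out of the nitrogen chain and make N7 the more electrophilic end.

I pin down what this step is. As drawn, from left to right, this step is a 1,3-dipolar cycloaddition of an azide to an alkyne. Partner A is `[N-:7]=[N+:2]=[N:4]c1c(F)c(F)c(F)c(F)c1F`, which bears N2, N4 and N7, and partner B is `[CH:5]#[C:1]COC(F)(F)F`, which bears C1 and C5.

Now I read the atoms. N4 carries the pentafluorophenyl ring. C1 carries the trifluoromethoxymethyl group. C5 is the terminal carbon. N4-C1 and N7-C5 are the two bonds that form. The product ring is five-membered.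

Back to the forecaster's line of thought, one step at a time. Partner B should be only mildly activated, since a methylene would insulate the trifluoromethoxy group. The forecaster judged both partners poorly polarized, so the pairing of orbital coefficients should be weak. It expected no strong lowering of the barrier. Contact between the perfluorinated ring and the side chain on C1 should push the barrier slightly upward.

The forecaster then turned to the distances. C5 should be the more nucleophilic end of partner B and should pair with N7, so N7-C5 should be the shorter forming bond. The forecaster reasoned that N4-C1 would stay longer, since it joins two substituted atoms.

Last comes the look of the saddle point. The forecaster argued that both bonds would still be unformed there, but that partner A would have begun to bend. The transition state should therefore sit at a central position on the path.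

Now I open the calculation. The level is ωB97M-V/def2-TZVP//B3LYP-D3(BJ)/def2-SVP in the gas phase, the energies are given in electronic energy and a barrier is counted from the separated molecules, unless something else is named. Does the path stop anywhere on its way? The path has a single stage.

How high is the climb? I want every method on the table, the home level last. The barrier in electronic energy above the separated molecules in the gas phase, always with the saddle point and the minima on both sides as optimised at B3LYP-D3(BJ)/def2-SVP, comes to 7.4 kcal/mol at B3LYP-D3(BJ)/def2-SVP, 6.1 kcal/mol at B3LYP-D3(BJ)/6-31G(d), 13.0 kcal/mol at M06-2X/6-311+G(d,p), 17.3 kcal/mol at ωB97X-D/def2-TZVP and 14.1 kcal/mol at ωB97M-V/def2-TZVP. The blind forecast of 26.0 kcal/mol for the barrier in electronic energy above the separated molecules at ωB97M-V/def2-TZVP//B3LYP-D3(BJ)/def2-SVP in the gas phase proved 11.9 kcal/mol too high.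

The other end of the step comes next. The calculation sets the overall change at a reaction energy of -73.9 kcal/mol in electronic energy between the separate, relaxed molecules of the two sides at ωB97M-V/def2-TZVP//B3LYP-D3(BJ)/def2-SVP in the gas phase. I also check the frontier orbitals of the two partners. The gap from the HOMO of partner B to the LUMO of partner A at B3LYP-D3(BJ)/def2-SVP, 6.2 eV, is smaller than the gap from the HOMO of partner A to the LUMO of partner B at B3LYP-D3(BJ)/def2-SVP, 6.9 eV.

Now the saddle point itself, one bond at a time. The optimised structure has N4-C1 at 2.24 Å at the transition state. The forecast of 2.32 Å for N4-C1 proved 0.08 Å too long, which counts as a hit. I move to the second new bond, and the same structure has N7-C5 at 2.09 Å. The forecast of 2.17 Å for N7-C5 proved 0.08 Å too long, which counts as a hit. For scale, the ring in its finished form has N4-C1 at 1.37 Å at the product end of the path and N7-C5 at 1.36 Å.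

Distances alone will not do, so I add a second measure. Charges are IAO charges and bond orders are Wiberg bond orders in the IAO basis, at B3LYP-D3(BJ)/def2-SVP. The two new contacts carry a bond order of 0.25 for N4-C1 at the transition state and a bond order of 0.34 for N7-C5. Inside the partners I find a bond order of 2.13 for N2-N7 and a bond order of 2.52 for C1-C5. Has charge moved from one molecule to the other? The saddle point has a net charge of -0.02 e on partner A at the transition state and a net charge of 0.02 e on partner B at the transition state.

How far along the way is this structure? The two forming bonds have made 23% of their change in bond order on average at the transition state. The same structure has a synchronicity of 0.89 at the transition state. The blind forecast that the transition state would be central does not hold: the saddle point is early.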